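Which atoms make up the ring in which the bonds change? They stand labelled in the reaction as drawn: `Cl[C:8]#[N+:7][O-:2].CC(C)N(C)[C:3]#[N:5]>>CC(C)N(C)[c:3]1[o:2][n:7][c:8](Cl)[n:5]1`. The step drawn here, read from left to right, is a 1,3-dipolar cycloaddition of a nitrile oxide to a nitrile.

At the saddle point the reacting atoms form a ring of five atoms: C8, N7 and O2 from the nitrile oxide, C3 and N5 from the nitrile.

What does the nitrile oxide bring? In `Cl[C:8]#[N+:7][O-:2]` the three labelled atoms form a chain. Chlorine sits on C8, a triple bond joins C8 to N7, and a single bond joins N7 to O2. N7 carries a formal positive charge and O2 a formal negative charge.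

What does the nitrile bring? In `CC(C)N(C)[C:3]#[N:5]` a triple bond joins C3 to N5, and N5 is a terminal atom. C3 bears an amine nitrogen, and that nitrogen carries a methyl group and an isopropyl group. This molecule has no formal charges.

Which bonds form? There are two. C8-N5 forms between the chlorine-bearing carbon and the terminal nitrogen of the nitrile. O2-C3 forms between the oxygen and the nitrile carbon.

Which drawn bonds lose order? C8-N7 drops to a double bond. N5-C3 drops to a double bond. N7-O2 is drawn as a single bond on both sides of the reaction.

What is new in the product? The product, `CC(C)N(C)[c:3]1[n:5][c:8](Cl)[n:7][o:2]1`, is a neutral five-membered ring with the sequence O2, N7, C8, N5, C3. In it, C8 bears the chlorine and C3 bears the amine nitrogen with its methyl and isopropyl groups.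

B3LYP-D3(BJ)/def2-SVP, gas phase, for energies, geometries and harmonic frequencies alike; in this class two molecules meet at the saddle point, and both barriers count from the separated molecules. Vibrations keep half a quantum each even at absolute zero: the zero-point energy; its change on the way to the saddle point goes into the barrier. This reaction's barrier: 5.2 kcal/mol in electronic energy, 5.8 kcal/mol with zero-point energy; the correction is +0.6 kcal/mol. In the 56 reactions counted for this class the median correction is +0.7 kcal/mol, four in five from +0.4 kcal/mol to +1.2 kcal/mol. For a further reaction of the class: its electronic barrier plus 0.7 kcal/mol, margin 0.5 kcal/mol: enough in at least four of five counted reactions. Here: 5.9 kcal/mol by the sum, 5.8 kcal/mol by the calculation: 0.1 kcal/mol apart, inside the margin.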